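`C[C:8](C)=[S+:9][O-:2].CCCC[C:6]#[CH:7]`

Two methyl groups sit on C8 of the sulfine `C[C:8](C)=[S+:9][O-:2]`, the carbon bonded to S9, and S9 in turn carries O2; the drawing gives S9 a positive and O2 a negative formal charge. In the alkyne `[CH:7]#[C:6]CCCC`, C6 bears an unbranched butyl chain and C7, the terminal carbon, bears one hydrogen. The step as drawn is `C[C:8](C)=[S+:9][O-:2].CCCC[C:6]#[CH:7]>>CCCC[C:6]1=[CH:7][C:8](C)(C)[S:9][O:2]1`. The step drawn here, read from left to right, is a 1,3-dipolar cycloaddition of a sulfine (a thiocarbonyl oxide) to an alkyne. Two bonds form, C8-C7 and O2-C6, and the drawn product holds a five-membered ring of C6, C7, C8, S9 and O2. C8-S9 drops to a single bond, and the triple bond between C6 and C7 appears as a double bond in the product. The butyl chain stays on C6, and both methyl groups stay on C8. At the saddle point the reacting atoms form a ring of five atoms.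

The saddle point and the minima on both sides were optimised at B3LYP-D3(BJ)/def2-SVP, and every other level named below is a single point on those geometries. How high is the barrier of this step at the level of the geometry? How far does the number differ from one level to another, and what becomes of the reaction energy? Unless something else is named, barriers are counted from the separated molecules and given in electronic energy, in the gas phase, at B3LYP-D3(BJ)/def2-SVP.

On the optimised structures the calculation gives a 13.7 kcal/mol barrier at B3LYP-D3(BJ)/def2-SVP in the gas phase, in electronic energy, above the separated molecules. Across the whole step it finds a reaction energy of -60.8 kcal/mol at B3LYP-D3(BJ)/def2-SVP in the gas phase, in electronic energy, between the separate, relaxed molecules of the two sides.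

Take the basis set first, with the functional kept. This exchange leads to a 12.8 kcal/mol barrier at B3LYP-D3(BJ)/6-31G(d)//B3LYP-D3(BJ)/def2-SVP in the gas phase, in electronic energy, above the separated molecules. The same single point has a reaction energy of -59.9 kcal/mol at B3LYP-D3(BJ)/6-31G(d)//B3LYP-D3(BJ)/def2-SVP in the gas phase, in electronic energy, between the separate, relaxed molecules of the two sides. With B3LYP-D3(BJ)/def2-SVP as the reference, B3LYP-D3(BJ)/6-31G(d)//B3LYP-D3(BJ)/def2-SVP moves the barrier, counted from the separated molecules, by no more than 0.9 kcal/mol, in electronic energy in the gas phase: the two values count as about the same.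

The next level keeps that basis set and omits the dispersion term. Its single point yields a 20.6 kcal/mol barrier at B3LYP/6-31G(d)//B3LYP-D3(BJ)/def2-SVP in the gas phase, in electronic energy, above the separated molecules. For the whole step it yields a reaction energy of -52.6 kcal/mol at B3LYP/6-31G(d)//B3LYP-D3(BJ)/def2-SVP in the gas phase, in electronic energy, between the separate, relaxed molecules of the two sides. With B3LYP-D3(BJ)/def2-SVP as the reference, B3LYP/6-31G(d)//B3LYP-D3(BJ)/def2-SVP gives a barrier, counted from the separated molecules, that is 6.9 kcal/mol higher, in electronic energy in the gas phase.

Two further levels change functional and basis set at once. The first of them brings a 20.7 kcal/mol barrier at ωB97X-D/6-311+G(d,p)//B3LYP-D3(BJ)/def2-SVP in the gas phase, in electronic energy, above the separated molecules. Between the two sides of the step it places a reaction energy of -57.0 kcal/mol at ωB97X-D/6-311+G(d,p)//B3LYP-D3(BJ)/def2-SVP in the gas phase, in electronic energy, between the separate, relaxed molecules of the two sides. With B3LYP-D3(BJ)/def2-SVP as the reference, ωB97X-D/6-311+G(d,p)//B3LYP-D3(BJ)/def2-SVP gives a barrier, counted from the separated molecules, that is 7.0 kcal/mol higher, in electronic energy in the gas phase.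

The last level, on the same structures once again, returns a 23.1 kcal/mol barrier at ωB97M-V/def2-TZVP//B3LYP-D3(BJ)/def2-SVP in the gas phase, in electronic energy, above the separated molecules. Its value for the whole step is a reaction energy of -49.6 kcal/mol at ωB97M-V/def2-TZVP//B3LYP-D3(BJ)/def2-SVP in the gas phase, in electronic energy, between the separate, relaxed molecules of the two sides. With B3LYP-D3(BJ)/def2-SVP as the reference, ωB97M-V/def2-TZVP//B3LYP-D3(BJ)/def2-SVP gives a barrier, counted from the separated molecules, that is 9.4 kcal/mol higher, in electronic energy in the gas phase.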